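Bonds to make and break in `FC(F)(F)[C:1]([O:8][C@H:4](Cc1ccccc1)[CH:7]=[CH2:9])=[NH:2]>>FC(F)(F)[C:1](=[O:8])[NH:2][CH2:9]/[CH:7]=[CH:4]\Cc1ccccc1`: N2-C9 has to form and O8-C4 has to break. As drawn, from left to right, this step is a [3,3]-sigmatropic rearrangement of an allylic imidate to an amide (the Overman type).

Going through the reactant atom by atom. C1 is the imidate carbon: it bears the trifluoromethyl group, a double bond to N2 and a single bond to O8, and N2 carries one hydrogen. O8 links C1 to C4. C4 is the stereocentre of the molecule: it bears O8, one hydrogen, a benzyl group and the vinyl carbon C7. C7 carries one hydrogen and a double bond to C9, and C9 is a methylene end with two hydrogens. So the chain from N2 through C1, O8, C4 and C7 to C9 is six atoms long, with a double bond at each end of it, and its two end atoms, N2 and C9, are the pair that get joined.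

Beside those two bonds, four change order. On the imidate side, C1-O8 rises to a double bond and N2-C1 drops to a single bond. On the allyl side, C4-C7 rises to a double bond and C7-C9 drops to a single bond. At the saddle point the reacting atoms form a ring of six atoms, a chair.

New in the product: C1 is now an amide carbon, bearing the carbonyl oxygen O8, N2 and the trifluoromethyl group. N2 bears its one hydrogen and C9. The new double bond lies between C7 and C4, cis as drawn, with C9 on C7 and the benzyl group on C4. The stereocentre at C4 is gone.

On geometries from B3LYP-D3(BJ)/def2-SVP throughout: electronic energies in the gas phase, with barriers from the reactant at its lowest located minimum. At B3LYP-D3(BJ)/def2-SVP this step's barrier is 34.4 kcal/mol, at ωB97M-V/def2-TZVP 39.2 kcal/mol: a move by +4.8 kcal/mol. For that change the class's median is +5.4 kcal/mol over 85 steps computed alike; eight of ten lie between +4.3 kcal/mol and +6.4 kcal/mol; this step lies inside that span. The barrier at B3LYP-D3(BJ)/def2-SVP with the class's median added came within 1.1 kcal/mol of the barrier at ωB97M-V/def2-TZVP in eight of ten or more of these steps: allow for as much on a next step of the class. This step's own sum, 39.8 kcal/mol, misses its barrier at ωB97M-V/def2-TZVP by 0.6 kcal/mol: within the allowance.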